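Which kind of transition state separates the two sides of the step drawn here? The reaction is `C[B:5](C)[O:3][CH:2]=[CH2:7].CC(C)(F)[CH:8]=[O:6]>>CC(C)(F)[C@H:8]([CH2:7][CH:2]=[O:3])[O:6][B:5](C)C`. As drawn, from left to right, this step is an aldol addition of a boron enolate to an aldehyde over a ring of six in which boron passes from the enolate's oxygen to the aldehyde's. Partner A is `[CH2:7]=[CH:2][O:3][B:5](C)C`, which bears C2, O3, B5 and C7, and partner B is `CC(C)(F)[CH:8]=[O:6]`, which bears O6 and C8.

In partner A, C7 is the methylene end of a carbon-carbon double bond to C2, and C2 carries O3, which bears B5 with its two methyl groups. In partner B, C8 is the aldehyde carbon, double-bonded to O6, and its neighbouring carbon carries two methyl groups and a fluorine. As drawn, C7-C8 forms, B5-O6 forms and O3-B5 breaks. In the same step C2-O3 rises to a double bond, C7-C2 drops to a single bond and O6-C8 drops to a single bond. The drawing leaves several matters open. Does the new carbon-carbon bond keep pace with the bonds at boron? Which partner gives up charge? What does bending each partner into shape cost?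

The computed saddle point has a single imaginary frequency of 161i cm-1, and its reacting atoms form a ring of six in the chair shape. The optimised structure has 2.40 Å for C7-C8 and 1.62 Å for B5-O6 and 1.50 Å for O3-B5 at the transition state. The two new bonds end with a C7-C8 distance of 1.52 Å at the product end of the path and a B5-O6 distance of 1.37 Å, and the breaking bond begins with an O3-B5 distance of 1.39 Å at the reactant end of the path.

The charges are IAO charges and the bond orders are of Wiberg's kind, in the IAO basis, at B3LYP-D3(BJ)/def2-SVP. How far has each bond come? C7-C8 stands at 24% of its change in bond order at the transition state, while B5-O6 stands at 50% of its change in bond order. O3-B5 stands at 29% of its change in bond order. At the transition state, B5-O6 is further along than C7-C8, and at the transition state, O3-B5 is less advanced than B5-O6. Which bond carries the motion across the saddle point? C7-C8 makes up 94% of the stretching of the three forming and breaking bonds in the imaginary mode. For the step as a whole, on average the three forming and breaking bonds stand at 34% of their change in bond order at the transition state, and this is an early transition state.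

Which way has charge moved by this point? Partner B has given up 0.14 e of charge at the transition state, and partner A has taken up 0.14 e of charge at the transition state. For the frontier orbitals, the gap from the HOMO of partner B to the LUMO of partner A at B3LYP-D3(BJ)/def2-SVP, 7.3 eV, is larger than the gap from the HOMO of partner A to the LUMO of partner B at B3LYP-D3(BJ)/def2-SVP, 5.7 eV.

Now the energies. The level is ωB97M-V/def2-TZVP//B3LYP-D3(BJ)/def2-SVP in the gas phase, the energies are given in electronic energy and a barrier is counted from the separated molecules, unless something else is named. As for bending each partner into its saddle-point shape, the electronic distortion energy of partner A at B3LYP-D3(BJ)/def2-SVP in the gas phase, 32.1 kcal/mol, is larger than that of partner B, 5.5 kcal/mol. Against this stands an electronic interaction energy of -39.6 kcal/mol between the two distorted partners at the transition state at B3LYP-D3(BJ)/def2-SVP in the gas phase. How high is the barrier? Keeping the structures of the saddle point and of the minima on both sides as B3LYP-D3(BJ)/def2-SVP gave them, the barrier in electronic energy above the separated molecules in the gas phase is 6.8 kcal/mol at B3LYP/6-31G(d), 4.8 kcal/mol at ωB97X-D/6-311+G(d,p) and 2.7 kcal/mol at ωB97M-V/def2-TZVP. Where does the step end? The calculation arrives at a -29.5 kcal/mol reaction energy at ωB97M-V/def2-TZVP//B3LYP-D3(BJ)/def2-SVP in the gas phase, in electronic energy, between the separate, relaxed molecules of the two sides.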